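`F[Si:8](F)(F)[CH2:9]/[CH:7]=[CH:6]/c1ccco1>>F[Si:8](F)(F)[C@@H:6](c1ccco1)[CH:7]=[CH2:9]`

`C/[CH:6]=[CH:7]/[CH2:9][Si:8](F)(F)F>>C[C@H:6]([CH:7]=[CH2:9])[Si:8](F)(F)F`

One class holds both reactions shown: taken from left to right as drawn, either one is a 1,3-silyl shift of an allylsilane.

One swap separates the two: the group on C6 is a 2-furyl ring in the 2-furyl member and a methyl group in the methyl member. In the 2-furyl member, that five-membered ring with one oxygen joins C6 through the ring carbon next to the oxygen. Left-hand side, in each member: a molecule with a trifluorosilyl group, its silicon Si8 on the methylene carbon C9, then C7, with a C7-C6 double bond. Right-hand side, in each member: an isomer of that molecule, with the trifluorosilyl group on C6 and a terminal vinyl group made of C7 and C9. The bond changes are the same for both members. Si8-C6 is new on the right-hand side, and Si8-C9 is gone. C7-C6 drops to a single bond, and C9-C7 rises to a double bond. The changed group sits directly on C6, an atom whose bonds change, on both sides. On the left-hand side, C6 is an alkene carbon three bonds from Si8. On the right-hand side, C6 is a saturated carbon carrying Si8, C7, the changed group and one hydrogen.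

Right-hand side less left-hand side, taken between the reactant and the product, each at its lowest located minimum: that is either member's reaction energy; what is compared throughout is the reaction energy at B3LYP-D3(BJ)/def2-SVP in the gas phase; which member has the lower, that is the more negative, reaction energy is said only for differences above 1.0 kcal/mol; the same structures, optimised at B3LYP-D3(BJ)/def2-SVP, are used for both kinds of energy, and the harmonic frequencies come from that level; the conditions behind a free energy are an ideal gas at 1 atm for each molecule, and 298.15 K.

Taken in electronic energy, the reaction energy is 8.6 kcal/mol in the 2-furyl member's case and 3.6 kcal/mol in the methyl member's, so that the methyl member lies 5.0 kcal/mol lower.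

The 2-furyl member has a reaction energy of 8.7 kcal/mol in free energy, the methyl member one of 4.1 kcal/mol; the difference comes to 4.6 kcal/mol, and the lower value belongs to the methyl member.

The difference, the methyl member's reaction energy less the 2-furyl member's, is itself a reaction energy: that of a formal exchange, the methyl member's reaction run forwards and the 2-furyl member's run backwards.

The shifts from electronic energy to free energy are +0.1 kcal/mol (the 2-furyl member) and +0.5 kcal/mol (the methyl member); the difference reads -5.0 kcal/mol in electronic energy and -4.6 kcal/mol in free energy and so changes by 0.4 kcal/mol.

Within the class (241 counted pairs from 183 reactions), the median shift of a reaction energy is 0.4 kcal/mol in size, the median change of a difference 0.4 kcal/mol; eight in ten differences change by 0.9 kcal/mol or less; of 133 pairs with a lower member in electronic energy, that member is still the lower in free energy in 111, the other one in none, and the call is too close in 22; this pair was itself counted.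

If a further pair from the class is to be judged, the difference in electronic energy serves as the estimate in free energy, to within 0.9 kcal/mol eight times out of ten; the ranking is kept in 111 of 133 ranked pairs; single reaction energies are shifted no more than differences in this class: 0.4 kcal/mol against 0.4 kcal/mol in the median; the accuracy of the harmonic treatment is not what these counts test.

This pair's own difference changes by 0.4 kcal/mol between the two settings, within the rule's 0.9 kcal/mol; the methyl member stays the lower member, in electronic energy and in free energy.

How often such an estimate holds was counted on some computed cases of the class; for further cases it may hold less often.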